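On seeing `FC(F)(c1ccc(-c2c(cccc2C)C(Nc2ccc3C[C@H]([N:8](Cc4scc(C)n4)CCC[CH2:2][Br:7])Cc3c2)=O)cc1)F>>C1[C@@H](Cc2cc(ccc12)NC(=O)c1c(-c2ccc(cc2)C(F)(F)F)c(ccc1)C)[N+:8]1([CH2:2]CCC1)Cc1nc(cs1)C.[Br-:7]` the forecaster reasoned that a neutral molecule would part into a cation and an anion. The drawing shows a ring closure in which an amine expels bromide from its own chain. In the product the nitrogen sits in a five-membered ring. N8-C2 forms and C2-Br7 breaks.

The forecaster reasoned that nothing in the gas phase would ease the charge on the departing bromide. That should push the barrier up. Several features should offset this penalty. Bromide was thought to be a good leaving group. The forecaster judged that an unhindered primary carbon such as C2 would be easy to reach. It reasoned that a tertiary amine would be a strong nucleophile and would carry positive charge well. The large framework with its thiazole and aromatic rings should also absorb some charge. Closing a five-membered ring should cost little. The forecaster concluded that these features would offset part of the penalty.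

For the bonds at the saddle point, the forecaster expected the carbon-bromine bond to be clearly stretched from its normal length. It reasoned that charge separation in the gas phase would demand a strong push from nitrogen, so the forming bond should be fairly advanced. The forecaster thought the tether would keep that bond slightly longer than in an open intermolecular case.

Now for what a chemist can take from the calculation. OrbMol v2 (a neural network potential) provided the geometries and energies. For the energies, barriers start from the minimum at the start of the path, as gas-phase electronic energy. This step has a 26.5 kcal/mol barrier. The blind guess of 23.0 kcal/mol for the barrier lies 3.5 kcal/mol under the calculated value. Setting the two sides against each other gives a reaction energy of 3.8 kcal/mol, between the two end minima, the products lying together as an ion pair. The path started from a single initial conformer.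

The next question is what the two changing bonds look like at the transition state. GFN2-xTB provided the bond orders, of Wiberg's kind. The transition state carries an N8-C2 bond order of 0.36 at the saddle point, beside a C2-Br7 bond order of 0.51.

Lengths come next, with the leaving bromide as the place to begin. The reactant has C2-Br7 at 1.95 Å at the path's start, and the transition state shows a C2-Br7 length of 2.54 Å in the transition structure. The guess of 2.58 Å for C2-Br7 is 0.04 Å longer than the calculated value.

The other bond is the one that makes the ring. The product has N8-C2 of length 1.51 Å at the path's end, and the transition state shows an N8-C2 distance of 2.00 Å in the transition structure. The forecast of 2.08 Å for N8-C2 is 0.08 Å longer than the calculated value. The potential mimics ωB97M-V/def2-TZVPD. The reaction energy is uphill only because nothing solvates the ions in the gas phase: in a polar solvent such a ring closure runs downhill, to the ammonium salt.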